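`O=[N+]([O-])c1cccc([C:7]2=[C:9](C(F)(F)F)[CH2:4][C:5](=[O:2])[CH2:8]2)c1>>[O+:2]#[C-:5].O=[N+]([O-])c1cccc([C:7](=[CH2:8])[C:9](C(F)(F)F)=[CH2:4])c1`

`FC(F)(F)[C:9]1=[C:7](Br)[CH2:8][C:5](=[O:2])[CH2:4]1>>[O+:2]#[C-:5].FC(F)(F)[C:9]([C:7](Br)=[CH2:8])=[CH2:4]`

One class holds both reactions shown: taken from left to right as drawn, either one is a cheletropic loss of carbon monoxide from a cyclic ketone to a diene.

The single change between the 3-nitrophenyl member and the bromo member is the group on C7: a 3-nitrophenyl ring in the one, a bromine atom in the other. The left-hand side of each reaction holds one molecule, built on a ring of five carbon atoms with a carbonyl group and a carbon-carbon double bond. In both members the ring runs through C5, C4, C9, C7 and C8 and closes back on C5, which carries O2. The right-hand side holds two molecules: carbon monoxide, made of C5 and O2, and an open-chain diene with the carbon skeleton C8, C7, C9, C4. The right-hand side has no bond between atoms that are unbonded on the left-hand side. C8-C5 breaks and C4-C5 breaks, and the ring is gone. C8-C7 rises to a double bond, C9-C4 rises to a double bond, and C7-C9 drops to a single bond. C5-O2, double on the left-hand side, is triple on the right-hand side. The changed group stands directly on an atom whose bonds change: on the left-hand side on C7 of the ring double bond, on the right-hand side on C7, an inner carbon of the diene.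

For both members the reaction energy is taken between the separate, relaxed molecules of the two sides, right-hand side less left-hand side; the four reaction energies are computed at B3LYP-D3(BJ)/def2-SVP for the gas phase; the four numbers rest on the structures optimised at B3LYP-D3(BJ)/def2-SVP, on which the harmonic frequencies are computed at the same level; two reaction energies within 1.0 kcal/mol of each other are too close to call; otherwise the more negative one is named as the lower; the conditions behind a free energy are an ideal gas at 1 atm for each molecule, and 298.15 K; where one molecule becomes two, vibration is traded for the free motion of a further molecule, and the entropy so gained puts the reaction energy in free energy below the electronic one. The 3-nitrophenyl member has a reaction energy of 32.1 kcal/mol in electronic energy, the bromo member one of 29.9 kcal/mol, so that the bromo member lies 2.2 kcal/mol lower. For the reaction energy in free energy the calculation returns 17.4 kcal/mol for the 3-nitrophenyl member and 15.7 kcal/mol for the bromo member; the two differ by 1.7 kcal/mol, with the bromo member the lower. The difference, the bromo member's reaction energy less the 3-nitrophenyl member's, is itself a reaction energy: that of a formal exchange, the bromo member's reaction run forwards and the 3-nitrophenyl member's run backwards. Between electronic energy and free energy the shifts in reaction energy are -14.7 kcal/mol for the 3-nitrophenyl member, -14.2 kcal/mol for the bromo member; with its sign, the difference is -2.2 kcal/mol before and -1.7 kcal/mol after the change, 0.5 kcal/mol apart. From 264 reactions of this class 320 pairs were formed and counted: 0.3 kcal/mol is the median size of a difference's change, 14.8 kcal/mol that of a reaction energy's shift; in eight pairs out of ten the change is 0.7 kcal/mol or less; ranking is possible in electronic energy for 192 pairs: in free energy the ranking comes out the same in 163, opposite in none, too close to call in 29; this pair is part of that count. If the pair is a new one of this class, take the difference in free energy to be its value in electronic energy: within 0.7 kcal/mol of that value eight times out of ten; the lower member stays the lower in 163 of 192 pairs that can be ranked; the 0.3 kcal/mol of a difference compares with 14.8 kcal/mol for a reaction energy on its own: at least double; the 0.7 kcal/mol reflects how the differences scatter, not how accurate the harmonic treatment is. This pair's own difference changes by 0.5 kcal/mol between the two settings, within the rule's 0.7 kcal/mol; and the bromo member keeps the lower reaction energy from electronic energy to free energy.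

How often such an estimate holds was counted on some computed cases of the class; for further cases it may hold less often.

With the geometries unchanged, a better level, ωB97M-V/def2-TZVP, gives electronic reaction energies of +25.6 kcal/mol for the 3-nitrophenyl member and +24.4 kcal/mol for the bromo member. In free energy, by the same corrections as above, they become +10.9 kcal/mol for the 3-nitrophenyl member and +10.2 kcal/mol for the bromo member, so there the two reaction energies are too close to rank.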